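Start with `C=C/C=C/COCC=C`, drawn with its labels as `C(OC[CH:7]=[CH2:6])/[CH:2]=[CH:8]/[CH:1]=[CH2:3]`. The four carbons C2, C8, C1 and C3 make a conjugated chain, and C3 is its free methylene end. C2 carries a methylene group that is bonded to the ether oxygen. On the other side of that oxygen sits another methylene group, and this one is attached to C7 of the terminal alkene, whose outer end is C6. Nothing else hangs on the reacting carbons but hydrogen. The product is `[CH:1]1=[CH:8][C@@H:2]2COC[C@@H:7]2[CH2:6][CH2:3]1`. To get there, C3-C6 forms and C2-C7 forms. In the drawing C1-C8 rises to a double bond, while the double bonds between C3 and C1, between C8 and C2 and between C6 and C7 are drawn single in the product. The product has a five-membered ring holding the oxygen, fused to a six-membered carbon ring. The path followed here is the cis one.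

What would one expect from the drawing alone? The forecaster reasoned that neither partner carries an activating group, so the barrier should look like that of a plain cycloaddition. It thought that the tether would take something off by keeping the ends near each other, and that the cost of bringing a short tether over the diene would put a bit back on. The forecaster argued that the short tether would pull C2 and C7 together before the far ends could meet, so that C2-C7 should change before C3-C6. It expected both bonds to be made in one event, with one transition state and no intermediate. The forecaster pictured both new bonds as clearly partial at the top, which it called central.

Now the path itself, from the reactant end to the product end. Two conventions come before any number: energies are given in electronic energy at B3LYP-D3(BJ)/def2-SVP in the gas phase, unless something else is named, and a barrier is counted from the minimum at the reactant end of the path. Also, the bond orders are of Wiberg's kind, in the IAO basis.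

The place to look at is the top of the climb, and the things to watch there are the two gaps that have to close: at 44% of the stretch of the path in which the bonds change the electronic energy at B3LYP-D3(BJ)/def2-SVP in the gas phase is 17.2 kcal/mol above the minimum at the reactant end of the path, with C3-C6 at 2.22 Å (bond order 0.38), C2-C7 at 2.29 Å (0.31). For the height of the climb the calculation gives a barrier in electronic energy above the minimum at the reactant end of the path at B3LYP-D3(BJ)/def2-SVP in the gas phase that comes to 17.2 kcal/mol. A single-point energy on the same geometry leads to a barrier in electronic energy above the minimum at the reactant end of the path at ωB97M-V/def2-TZVP//B3LYP-D3(BJ)/def2-SVP in the gas phase that comes to 22.0 kcal/mol. On the height, the blind forecast of 27.0 kcal/mol for the barrier in electronic energy above the minimum at the reactant end of the path at B3LYP-D3(BJ)/def2-SVP in the gas phase came out 9.8 kcal/mol too high. As for where the top sits, the blind forecast that the transition state would be central does not hold: judged by how far the bond changes have come, the transition state is early.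

Past the top, keep watching the same two carbon-carbon distances and the energy that goes with them. On the product side of the path, at 77% of the stretch of the path in which the bonds change the electronic energy at B3LYP-D3(BJ)/def2-SVP in the gas phase is 3.8 kcal/mol below the minimum at the reactant end of the path, with C3-C6 at 1.83 Å (bond order 0.86), C2-C7 at 1.96 Å (0.76).

What about the number of stages along the way? The blind forecast that the path would run in one stage holds: the path has a single stage. That leaves the sequence of the two new bonds: the forecast that C2-C7 would change before C3-C6 along the path has the numbers leaning against it, since they put C3-C6 ahead, though not by enough on every measure for a firm call.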